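Where does the top of this step lie between its two ends, and how high does it stand? Notes for later, starting from the drawing: `COC(=O)c1ccc[c:2](=[O:9])[nH:4]1.[OH2:8]>>COC(=O)c1ccc[c:2]([OH:9])[n:4]1.[OH2:8]`. The step drawn here, read from left to right, is a tautomerisation by a 1,3-proton shift over one relay molecule. Partner A is `COC(=O)c1ccc[c:2](=[O:9])[nH:4]1`, which bears H4, C2, N4 and O9, and partner B is `[OH2:8]`, which bears H8 and O8.

Partner A has a six-membered ring with an ester group on it. In the ring, N4 carries H4 and is bonded to C2, and C2 carries O9. The ester group stands on the other ring carbon bonded to N4. Partner B is one water molecule, and O8 holds H8 on the left of the arrow. Reading off the two sides: two bonds form, H4-O8 and O9-H8, and two break, H4-N4 and O8-H8. C2-O9 drops to a single bond. N4 ends up without its hydrogen and O9 ends up with one. Partner B comes out as water again, with H4 in place of H8.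

What has to be settled? Do H4 and H8 move in turn or at once? Where between the two ends does the transition state lie? And what does it cost to bend the ring molecule and the relay molecule into the shape that lets both hydrogens travel?

Lengths come first. The path starts with H4-N4 at 1.03 Å at the reactant end of the path and O8-H8 at 0.99 Å. Its other end has H4-O8 at 0.99 Å at the product end of the path and O9-H8 at 0.99 Å. The optimised structure between those ends has lengths of 1.22 Å for H4-O8 and 1.22 Å for O9-H8 and 1.29 Å for H4-N4 and 1.22 Å for O8-H8 at the transition state.

Then bond orders. Bond orders are Wiberg bond orders in the IAO basis and charges are IAO charges, at B3LYP-D3(BJ)/ma-def2-SVP (with p functions on hydrogen). For the two forming bonds, the bond order of H4-O8 at the transition state, 0.42, and that of O9-H8, 0.43, are about the same. For the two breaking bonds, the bond order of H4-N4 at the transition state, 0.45, and that of O8-H8, 0.44, are about the same. The carbonyl bond also needs a look, and the optimised structure has C2-O9 with a bond order of 1.27 at the transition state. Measured against the whole way, the four forming and breaking bonds have made 51% of their change in bond order on average. This is a central transition state.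

On the timing, along the path H4-O8 and O9-H8 change together, and along the path H4-N4 and O8-H8 change together. Along the path the bonds change in one stage, with a synchronicity of 0.99 at the transition state. The mode that crosses the transition state has a single imaginary frequency of 1607i cm-1.

Now the energy. Barriers are counted from the separated molecules; unless something else is named they are given in electronic energy, in a conductor-like polarizable continuum model of water, at ωB97M-V/def2-TZVP//B3LYP-D3(BJ)/ma-def2-SVP (with p functions on hydrogen); the geometries were optimised in that medium too. The climb comes out as a 10.9 kcal/mol barrier at ωB97M-V/def2-TZVP//B3LYP-D3(BJ)/ma-def2-SVP (with p functions on hydrogen) in a conductor-like polarizable continuum model of water, in electronic energy, above the separated molecules.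

What does it cost to bend each partner into shape, and how much do the bent partners give back? The 28.4 kcal/mol of electronic energy to distort partner A, the 23.6 kcal/mol of electronic energy to distort partner B and the electronic interaction energy of -42.1 kcal/mol between them add up to the barrier of 9.9 kcal/mol in electronic energy above the separated molecules at B3LYP-D3(BJ)/ma-def2-SVP (with p functions on hydrogen) in a conductor-like polarizable continuum model of water.

Where does the step end? On the product side stands a 3.6 kcal/mol reaction energy at ωB97M-V/def2-TZVP//B3LYP-D3(BJ)/ma-def2-SVP (with p functions on hydrogen) in a conductor-like polarizable continuum model of water, in electronic energy, between the separate, relaxed molecules of the two sides.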